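In `S(N1CCC[C@@H:1]1[c:5]1sccc1)(=O)(=O)c1ccc(Cl)cc1.O=C1c2c(C([N:4]1[O:8])=O)cccc2>>c1cc(ccc1Cl)S(=O)(N1CCC[C:1]1[c:5]1cccs1)=O.O=C1[N:4](C(=O)c2ccccc21)[OH:8]`, the bond H1-O8 forms and the bond C1-H1 breaks. The reaction is a hydrogen atom transfer to the phthalimide N-oxyl radical. On the left, the substrate has C1 in a five-membered ring, where it is bonded to the ring nitrogen, to H1, and through C5 to a thiophene ring. The ring nitrogen carries a sulfonyl group, and the sulfur of that group is bonded to a benzene ring with a chlorine atom para to it. C1 is drawn as a stereocentre in the substrate, and H1 is the one hydrogen on that carbon. In the phthalimide oxyl, O8 is bonded to N4, and N4 stands between the two carbonyl groups of a five-membered ring fused to a benzene ring. As drawn, O8 carries the unpaired electron on the left and C1 carries it on the right. C1-C5 and N4-O8 are drawn as single bonds on both sides.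

The drawing leaves several questions open. At the transition state, how long are C1-H1 and H1-O8? Do the lengths of C1-C5 and N4-O8 differ among the three structures? How high does the barrier lie, and where does the step finish in energy?

The transition state has lengths of 1.23 Å for H1-O8 and 1.31 Å for C1-H1 in the transition structure. For comparison, the reactant side shows C1-H1 measuring 1.09 Å at the reactant end of the path, and the product side shows H1-O8 measuring 0.98 Å at the path's product end. At the thiophene ring, the computed structures give a C1-C5 separation of 1.50 Å at the start of the path, C1-C5 measuring 1.49 Å in the transition state and C1-C5 measuring 1.39 Å at the path's end. In the phthalimide part, they give N4-O8 at 1.25 Å at the path's reactant end, N4-O8 measuring 1.32 Å at the transition state and N4-O8 measuring 1.36 Å at the path's product end.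

On energies, barriers are counted from the partners' complex, as gas-phase electronic energy. Energies and structures were taken from OrbMol v2 (a neural network potential). The potential was trained to match ωB97M-V/def2-TZVPD. Every electronic energy carries a correction from a small network trained on related steps at the potential's target DFT level. The calculation yields a 21.8 kcal/mol barrier. For the balance of the step, it finds an energy change of 1.2 kcal/mol, from start to end of the path, where the products stay together as one complex. The barrier starts from a single arrangement and conformer of the partners, and a lower one may exist. Zero-point energy is not part of the electronic energies, and a hydrogen moves in this step.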